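What happens when this diazo compound meets this thiocarbonyl compound, and how high is the barrier of the step?

Let us start with the groups in the drawing: `COC(=O)[CH:6]=[N+:4]=[N-:3].C[C:7](C)=[S:2]>>COC(=O)[C@@H:6]1[N:4]=[N:3][C:7](C)(C)[S:2]1`. As drawn, from left to right, this step is a 1,3-dipolar cycloaddition of a diazo compound to a thiocarbonyl group.

Take the diazo compound. Its carbon C6 carries one hydrogen and a methyl ester group, whose carbonyl carbon is bonded directly to C6. C6 is double-bonded to N4, which bears a formal positive charge, and N4 is double-bonded to the terminal nitrogen N3, which bears a formal negative charge. In the thiocarbonyl compound, C7 carries two methyl groups and is double-bonded to the sulfur atom S2.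

Two bonds form. C6-S2 joins the diazo carbon to the sulfur, and N3-C7 joins the terminal nitrogen to the thiocarbonyl carbon. C6-N4 drops to a single bond, and S2-C7 drops to a single bond.

New in the product is a neutral five-membered ring of C6, N4, N3, C7 and S2. C6 now bears its hydrogen, the ester group, N4 and S2, while C7 bears its two methyl groups, N3 and S2. C6 is a stereocentre, drawn with one configuration.

B3LYP-D3(BJ)/def2-SVP for energies, geometries and harmonic frequencies alike, ideal gases at 298.15 K and 1 atm each; in this class two molecules meet at the saddle point, and barriers count from the separated molecules. Three terms lead from the electronic barrier to the free energy of activation: zero-point energy, thermal enthalpy, and minus the temperature times the entropy, each as a change. For this step the calculation gives 6.0 kcal/mol in electronic energy and 20.2 kcal/mol in free energy: its correction is +14.2 kcal/mol. By itself the entropy term is +13.5 kcal/mol: two molecules that moved freely are one unit at the saddle point, and that motion is now vibration. Over 44 counted steps of the class: a median correction of +14.4 kcal/mol, +13.7 kcal/mol to +14.9 kcal/mol for four in five; this step's correction lies inside that range. A margin of 0.7 kcal/mol around the electronic barrier plus 14.4 kcal/mol took in at least four in five of these steps: keep it for a further step. This step's own sum, 20.4 kcal/mol, misses the computed 20.2 kcal/mol by 0.2 kcal/mol: inside the margin.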